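Student: How close can somebody get to the barrier and the transition-state geometry of this amino-group transfer from the drawn structures alone?

Let us take one attempt and go through it. The forecaster could see the two reactants, the product, the list of bonds that change, and the method and medium to be used. It saw no energy, no length and no bond order from the calculation. To name the molecules, partner A is `[H]/N=[CH:9]/[NH2:6]`, which bears N6 and C9, and partner B is `[CH2:7]=[C:8](C)OC`, which bears C7 and C8. As drawn, C7-C9 forms and C8-N6 forms, while N6-C9 breaks, and the product is `[H]/N=[CH:9]/[CH2:7][C:8](C)([NH2:6])OC`. The amino nitrogen N6 thus leaves C9 and ends on C8, the carbon that carries the methoxy and methyl groups.

The forecaster reasoned that a four-centre exchange should be costly, since the orbitals could not all overlap well in so small a ring. It expected the methoxy group to ease the climb somewhat, by supporting positive charge at C8 as C7 attacks C9. The forecaster thought that the charge separation would find no support from the medium, so that the barrier would stay high. On geometry, the forecaster pictured the nitrogen migration trailing the carbon-carbon bond formation. It therefore expected N6-C9 to be stretched past a normal single bond though still unbroken, and it expected C8-N6 to be still long. With one bond pictured as partly made and the other as partly broken, the forecaster judged that the saddle point would be central.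

Now to the calculation, beginning with the geometry. The reacting atoms form a ring of four atoms at the saddle point, and the path runs in one stage. The optimised saddle point has C8-N6 at 1.92 Å at the transition state. On this forming bond, the forecast of 2.15 Å for C8-N6 was 0.23 Å too long. The bond that has to give way starts with N6-C9 at 1.37 Å at the reactant end of the path, and the saddle point shows N6-C9 at 1.52 Å at the transition state. The forecast of 1.95 Å for N6-C9 was 0.43 Å too long.

How far has each bond come? A word on definitions: the bond orders are of Wiberg's kind, in the IAO basis and the charges are IAO charges. By that measure, C7-C9 has made 67% of its change in bond order at the transition state, and C8-N6 has made 45% of its change in bond order. For the breaking bond, N6-C9 has made 28% of its change in bond order. In the calculation, on average the three forming and breaking bonds stand at 47% of their change in bond order. Regarding the place of the saddle point along the path, the blind forecast that the transition state would be central holds: the saddle point is central.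

That leaves the height of the climb. For what follows, energies are given in electronic energy at B3LYP-D3(BJ)/def2-SVP in the gas phase, unless something else is named, and a barrier is counted from the separated molecules. Two other functionals were applied to the same geometries: one yields a barrier in electronic energy above the separated molecules at M06-2X/def2-TZVP//B3LYP-D3(BJ)/def2-SVP in the gas phase that comes to 59.5 kcal/mol. The other yields a barrier in electronic energy above the separated molecules at ωB97M-V/def2-TZVP//B3LYP-D3(BJ)/def2-SVP in the gas phase that comes to 58.7 kcal/mol. The geometry's own method arrives at a barrier in electronic energy above the separated molecules at B3LYP-D3(BJ)/def2-SVP in the gas phase that comes to 56.0 kcal/mol. Against that number, the blind forecast of 38.0 kcal/mol for the barrier in electronic energy above the separated molecules at B3LYP-D3(BJ)/def2-SVP in the gas phase was 18.0 kcal/mol too low.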